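Let us start with what is drawn. The diene partner `Br[c:9]1o[cH:4][cH:5][cH:2]1` is a five-membered ring holding one oxygen, and that oxygen sits between C9 and C4. C9 carries the bromine; C4, C5 and C2 each carry a hydrogen. The other partner, `C1CC1[CH:3]=[O:7]`, is an aldehyde whose carbon C3 bears a cyclopropyl ring and is doubly bonded to O7. In the product `Br[C@:9]12[CH:2]=[CH:5][C@H:4](O1)[C@@H:3](C1CC1)[O:7]2` two bonds are new: C4-C3 forms and C9-O7 forms. C5-C2 rises to a double bond, while C3-O7 drops to a single bond, as do C9-C2 and C4-C5. The reacting atoms close a ring of six atoms at the saddle point, in the endo arrangement, and C9 ends up bonded to bromine and two oxygens.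

From the structures alone, the forecaster reasoned that a strong carbonyl double bond would be given up for a weaker carbon-oxygen single bond. It reasoned that the ring's cyclic stabilisation would also have to be paid for, so that the reaction energy should come out only mildly negative. The forecaster thought the cyclopropyl group would make the carbonyl a poorer partner, and it expected a high climb without a catalyst.

Now we need a convention: barriers are counted from the separated molecules; unless something else is named they are given in electronic energy, in the gas phase, at ωB97M-V/def2-TZVP//B3LYP-D3(BJ)/def2-SVP. For the climb itself we write down a barrier in electronic energy above the separated molecules at ωB97M-V/def2-TZVP//B3LYP-D3(BJ)/def2-SVP in the gas phase that comes to 27.5 kcal/mol. The blind forecast of 31.0 kcal/mol for the barrier in electronic energy above the separated molecules at ωB97M-V/def2-TZVP//B3LYP-D3(BJ)/def2-SVP in the gas phase was 3.5 kcal/mol too high. On the balance between the two sides, the blind forecast of -5.0 kcal/mol for the reaction energy in electronic energy between the separate, relaxed molecules of the two sides at ωB97M-V/def2-TZVP//B3LYP-D3(BJ)/def2-SVP in the gas phase was 8.1 kcal/mol too low.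

We keep the same saddle point and change the kind of energy. With the vibrational ground state included, going from electronic energy to electronic energy with zero-point energy at B3LYP-D3(BJ)/def2-SVP in the gas phase raises the barrier, counted from the separated molecules, by 1.2 kcal/mol. One step on, going from electronic energy to enthalpy at B3LYP-D3(BJ)/def2-SVP in the gas phase moves the barrier, counted from the separated molecules, by 0.4 kcal/mol, which counts as about the same. Then we reach a barrier in free energy (harmonic, 1 atm) above the separated molecules at ωB97M-V/def2-TZVP//B3LYP-D3(BJ)/def2-SVP in the gas phase that comes to 42.1 kcal/mol. Treating the soft vibrations differently leaves us with a barrier in free energy (low modes after Grimme, 1 atm) above the separated molecules at ωB97M-V/def2-TZVP//B3LYP-D3(BJ)/def2-SVP in the gas phase that comes to 42.5 kcal/mol. The standard state of a free energy for dissolved species is a fixed concentration of one mole per litre for every species, in place of a fixed gas pressure. On that reference the whiteboard shows a barrier in free energy (harmonic, 1 M) above the separated molecules at ωB97M-V/def2-TZVP//B3LYP-D3(BJ)/def2-SVP in the gas phase that comes to 40.2 kcal/mol.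

Finally we keep the geometries and change the functional and basis: on the geometries optimised at B3LYP-D3(BJ)/def2-SVP, the saddle point's and those of the minima on both sides, the barrier in electronic energy above the separated molecules in the gas phase comes to 27.0 kcal/mol at B3LYP-D3(BJ)/def2-SVP, 29.6 kcal/mol at B3LYP-D3(BJ)/def2-TZVP, 29.5 kcal/mol at M06-2X/def2-TZVP, 23.2 kcal/mol at PBE0-D3(BJ)/def2-SVP and 27.5 kcal/mol at ωB97M-V/def2-TZVP.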